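The question is which bonds change in the step `[H]/N=[C:9](\N/[N:5]=[C:6](/C)O)[NH2:4]>>[H]/N=[C:9]1\N[N:5]1[C:6](C)(O)[NH2:4]`, and what barrier the step has in each of two kinds of calculation.

C9 carries three nitrogens: the amino nitrogen N4, an imine nitrogen that bears one hydrogen, and a linking nitrogen that also bears one hydrogen and is bonded to N5. N5 bears no hydrogen and is drawn with a double bond to C6, and C6 carries a methyl group and a hydroxyl group. Its class: steps of two public data sets, computed anew, in which bonds between the same elements form, break and change their order in the same pattern.

The reactant is one open chain with no ring, and it reacts alone, with no partner. C9 and C6 are joined through two nitrogens in a row, the linking nitrogen and N5. C9-N4 breaks and C6-N4 forms, so the amino group changes carbon. In the same step C9-N5 forms and C6-N5 drops to a single bond. Two bonds form and one breaks. At the saddle point the reacting atoms form a ring of four atoms: C6, N4, C9 and N5.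

The product `[H]/N=[C:9]1\N[N:5]1[C:6](C)([NH2:4])O` holds a ring of three atoms, made up of C9, N5 and the linking nitrogen. In it C6 bears the methyl group, the hydroxyl group, N4 and N5, all by single bonds; C9 bears the imine nitrogen, the linking nitrogen and N5; N5 bears C6, C9 and the linking nitrogen; N4 bears C6 and its two hydrogens. No hydrogen changes atom as drawn, and neither side carries a formal charge.

Both barriers are electronic energies in the gas phase, counted from the minimum at the reactant end of the path, on geometries from B3LYP-D3(BJ)/def2-SVP. Between B3LYP/def2-SVP and B3LYP-D3(BJ)/def2-SVP this step's barrier moves by -0.7 kcal/mol: from 77.1 kcal/mol to 76.4 kcal/mol. Its class, 101 steps computed alike, has a median of -0.6 kcal/mol for that change, with eight of ten from -1.7 kcal/mol to +0.2 kcal/mol: this step lies inside that span. The barrier at B3LYP/def2-SVP with the class's median added came within 1.1 kcal/mol of the barrier at B3LYP-D3(BJ)/def2-SVP in eight of ten or more of these steps: allow for as much on a next step of the class. For this step too the sum came within the allowance: 76.5 kcal/mol, 0.1 kcal/mol from its barrier at B3LYP-D3(BJ)/def2-SVP; with nothing added the two barriers lie 0.7 kcal/mol apart; this step is one of the 101 steps counted.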